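Question: which bonds change in the step from `C[C:9]1([C:7](=O)O)NN[C:5](=O)[O:8]1` to `C[C:9](NN[C:5](=O)[C:7](=O)O)=[O:8]`, and what do two calculations on one set of geometries give for its barrier? On C9 of the reactant sit a methyl group, a carboxylic acid group joined through its carbon C7, a ring nitrogen and the ring oxygen O8. Sorted by what happens to the bonds, this step stands with steps that start from one molecule, from two public data sets, recomputed alike, in which likewise a carbon-carbon bond forms, a carbon-carbon bond breaks, a carbon-oxygen bond breaks and a carbon-oxygen single bond becomes a double bond. The sorting looks at the changing bonds and at which of them share an atom, at nothing beyond in the molecule; the members hold up to 10 non-hydrogen atoms. The reactant is a five-membered ring made up of C9, O8, the carbonyl carbon C5 and two adjacent nitrogens, each carrying one hydrogen. C9 has four non-hydrogen neighbours and no hydrogen. C5 has three neighbours: its carbonyl oxygen, a ring nitrogen and O8. O8 thus bridges the ring carbons C5 and C9. C7 bears a carbonyl oxygen and a hydroxyl group, and its one link to the ring is C7-C9. In this step C7-C9 breaks, C5-O8 breaks, and the new bond C7-C5 forms. C9-O8 rises to a double bond. At the saddle point C5, C7, C9 and O8 form a ring of four atoms. The product is an open chain. C9 is now the carbonyl carbon of an acetyl group on one nitrogen, with O8 as its carbonyl oxygen, and C5 is a carbonyl carbon on the other nitrogen, bonded directly to the acid carbon C7. Both barriers are electronic energies in the gas phase, counted from the minimum at the reactant end of the path, on geometries from B3LYP-D3(BJ)/def2-SVP. +1.3 kcal/mol: by so much this step's barrier moves from B3LYP-D3(BJ)/def2-SVP, 72.2 kcal/mol, to ωB97M-V/def2-TZVP, 73.5 kcal/mol. That move has a median of +3.0 kcal/mol in its class (107 steps computed alike) and runs from +0.7 kcal/mol to +5.0 kcal/mol in eight of ten: this step lies inside that span. For a next step computed alike expect the barrier at ωB97M-V/def2-TZVP within 2.3 kcal/mol of its barrier at B3LYP-D3(BJ)/def2-SVP plus the class's median: the sum lay that near in eight of ten or more of the steps counted. This step's own two misses: 1.3 kcal/mol with nothing added, 1.7 kcal/mol with the median added (75.2 kcal/mol against 73.5 kcal/mol); the second is within the allowance; on this step the median added makes the miss larger, not smaller. This step is itself among the 107 steps counted.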